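I start with what is drawn. The nitrone is `C/[N+:2]([O-:4])=[CH:8]/c1ccc(Cl)cc1`. A methyl group sits on N2, O4 sits on that same nitrogen, and a chlorophenyl ring sits on C8. The alkyne is `FC(F)(F)OC[C:1]#[CH:6]`. C6 is the bare terminal carbon, and C1 carries the methylene of the trifluoromethoxymethyl arm.

The ends that must bond are C8 and O4 on one side, C1 and C6 on the other. That gives two pairings. I write out the one: `C/[N+:2]([O-:4])=[CH:8]/c1ccc(Cl)cc1.FC(F)(F)OC[C:1]#[CH:6]>>C[N:2]1[O:4][C:1](COC(F)(F)F)=[CH:6][C@@H:8]1c1ccc(Cl)cc1`. Here C8-C6 forms and O4-C1 forms. This is the substituted carbon at oxygen path. Now the other: `C/[N+:2]([O-:4])=[CH:8]/c1ccc(Cl)cc1.FC(F)(F)OC[C:1]#[CH:6]>>C[N:2]1[O:4][CH:6]=[C:1](COC(F)(F)F)[C@H:8]1c1ccc(Cl)cc1`. Here C8-C1 forms and O4-C6 forms. This is the substituted carbon at carbon path. Two bonds form on each path. Each product has a ring of five atoms: N2, O4, C8 and the two alkyne carbons. On both paths C8-N2 drops to a single bond and C1-C6 drops from a triple to a double bond.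

Before I touch any number, I take up the reasoning from the structures alone. The forecaster reasoned that neither orbital pairing would dominate. The forecaster expected that the alignment of the groups at the transition state would decide the regiochemistry. It pictured C1 and C8 at opposite corners of the forming ring on the substituted carbon at oxygen path. The forecaster expected that the aryl group and the ether arm would stand adjacent on the other path and would be in each other's way. The forecaster judged that this would raise the barrier of the substituted carbon at carbon path. The forecaster thought that the ether arm would pull weakly the other way and would shrink the gap without reversing it. The forecaster expected that the substituted carbon at oxygen path would have the lower barrier, and it guessed a size for the gap.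

Now the energies. The level is ωB97M-V/def2-TZVP//B3LYP-D3(BJ)/def2-SVP in the gas phase, the energies are given in electronic energy and a barrier is counted from the separated molecules, unless something else is named. The blind forecast that the substituted carbon at oxygen path would have the lower barrier does not hold: the barrier in electronic energy above the separated molecules at ωB97M-V/def2-TZVP//B3LYP-D3(BJ)/def2-SVP in the gas phase on the substituted carbon at oxygen path, 12.0 kcal/mol, is higher than that on the substituted carbon at carbon path, 10.7 kcal/mol. Next, the size of the gap between the two paths: the blind forecast of 2.0 kcal/mol for the gap by which the substituted carbon at oxygen path would lie below the other, both barriers taken in electronic energy above the separated molecules at ωB97M-V/def2-TZVP//B3LYP-D3(BJ)/def2-SVP in the gas phase, came out 3.3 kcal/mol too large.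

I walk each path to its saddle point. The reacting atoms form a ring of five atoms at each one. The optimised structure of the one path has C8-C6 at 2.16 Å and O4-C1 at 2.09 Å at the transition state of the substituted carbon at oxygen path. The other path shows C8-C1 at 2.25 Å and O4-C6 at 1.98 Å at the transition state of the substituted carbon at carbon path.

How far have these bonds come? I fix my measure. By bond order is meant the Wiberg bond order in the IAO basis, at B3LYP-D3(BJ)/def2-SVP. I take the second path again, and at the transition state of the substituted carbon at carbon path, O4-C6 and C8-C1 are about equally far along. Now both paths at once: the transition state is early in both paths. I set them side by side, and the two paths are about the same in the mean share of their change in bond order that the two forming bonds have made and the synchronicity, all at the transition state.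

I commit to the comparison of the two barriers. The substituted carbon at carbon path is favoured over the substituted carbon at oxygen path, of the paths computed, and the barrier in electronic energy above the separated molecules at ωB97M-V/def2-TZVP//B3LYP-D3(BJ)/def2-SVP in the gas phase of the substituted carbon at oxygen path lies 1.3 kcal/mol above that of the substituted carbon at carbon path.

Now the products on each side. The reaction energy in electronic energy between the separate, relaxed molecules of the two sides at ωB97M-V/def2-TZVP//B3LYP-D3(BJ)/def2-SVP in the gas phase on the substituted carbon at carbon path, -51.1 kcal/mol, is lower than that on the substituted carbon at oxygen path, -49.1 kcal/mol.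

One more look at the two barriers, from the method behind the geometries. The barrier in electronic energy above the separated molecules at B3LYP-D3(BJ)/def2-SVP in the gas phase on the substituted carbon at oxygen path, 8.0 kcal/mol, is higher than that on the substituted carbon at carbon path, 5.7 kcal/mol.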